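Which bonds have to be made and broken in the step `C[S@@:7]([CH2:8][C:5](OC(F)(F)F)=[CH2:2])=[O:4]>>C[S:7][O:4][CH2:2][C:5](OC(F)(F)F)=[CH2:8]`, and what stands at the reacting atoms on each side? C2-O4 has to be made and C8-S7 has to be broken. As drawn, from left to right, this step is a [2,3]-sigmatropic rearrangement of an allylic sulfoxide or selenoxide (the Mislow-Evans type). The left side is the sulfoxide `[CH2:2]=[C:5]([CH2:8][S@:7](C)=[O:4])OC(F)(F)F`. Its sulfur, S7, has three partners: a methyl group, O4 through a double bond, and the methylene carbon C8, and it is a stereocentre as drawn. O4 has S7 as its one partner. C8 is joined to C5, an alkene carbon that bears a trifluoromethoxy group and a double bond to the methylene end C2. The right side, `[CH2:8]=[C:5]([CH2:2][O:4][S:7]C)OC(F)(F)F`, is a sulfenate ester, and it is drawn with no stereocentre. S7 has two partners there: the methyl carbon and O4. O4 has two partners, S7 and C2, and the new bond C2-O4 ties the oxygen to the former alkene end. S7-O4 drops to a single bond. C2-C5 drops to a single bond. C5-C8 rises to a double bond, which makes C8 the methylene end of the new alkene. At the transition state the reacting atoms form a ring of five atoms: S7, O4, C2, C5 and C8.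

The two levels differ in how the energy is computed, not in the structures: the geometries are those of B3LYP-D3(BJ)/def2-SVP; the energies are electronic, in the gas phase; by reaction energy is meant the difference between the reactant and the product, each at its lowest located minimum. From B3LYP-D3(BJ)/def2-SVP to B3LYP-D3(BJ)/def2-TZVP this step's reaction energy goes from -8.2 kcal/mol to 4.2 kcal/mol: the reaction energy shifts by +12.4 kcal/mol; the two levels give the reaction energy opposite signs. For this class (139 counted steps), shifts run from +6.5 kcal/mol to +13.0 kcal/mol in eight cases of ten, with a median of +11.6 kcal/mol; among those counted, this step lies inside that span. For a further step in this class, the estimate of the reaction energy at B3LYP-D3(BJ)/def2-TZVP is the value at B3LYP-D3(BJ)/def2-SVP plus 11.6 kcal/mol, with a margin of 5.1 kcal/mol, as far as that span reaches from the median; that margin is on the change of level alone. On this step: -8.2 kcal/mol plus 11.6 kcal/mol gives 3.4 kcal/mol, where B3LYP-D3(BJ)/def2-TZVP gives 4.2 kcal/mol; the two values lie 0.8 kcal/mol apart, inside the margin.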